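`O=[C:4]=[CH:9]Cl.N#Cc1cccc([CH:7]=[O:3])c1>>N#Cc1cccc([C@@H:7]2[C@@H:9](Cl)[C:4](=O)[O:3]2)c1`

`O=[C:4]=[CH:9]F.N#Cc1cccc([CH:7]=[O:3])c1>>N#Cc1cccc([C@@H:7]2[C@@H:9](F)[C:4](=O)[O:3]2)c1`

The two reactions drawn here belong to one class: read from left to right, each is a [2+2] cycloaddition of a ketene with a carbonyl compound to a beta-lactone.

Common to the chloro member and the fluoro member is the carbonyl partner, a benzaldehyde with a cyano group meta to the formyl group, whose carbon C7 is doubly bonded to O3. Common as well is the frame of the ketene: C4 stands between the ketene oxygen and C9, with a double bond to each, and C9 carries one hydrogen. In both members two bonds form, C9-C7 and C4-O3. C9-C4 drops to a single bond, C7-O3 drops to a single bond, and the oxygen on C4 remains a carbonyl oxygen. The one change from member to member is the group on C9: a chlorine atom in the chloro member, a fluorine atom in the fluoro member. This halogen sits directly on a reacting atom, C9, which is one end of the new bond C9-C7 and is bonded to C4. The cyano group stays on the benzene ring in both products. Each product has a four-membered ring of C7, C9, C4 and O3. In it, C7 bears the cyanophenyl ring and a hydrogen, C9 bears the halogen and a hydrogen, and C4 is the carbonyl carbon of the lactone.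

The zero of both barriers is the separated molecules; every barrier below is an electronic energy in the gas phase; two barriers that lie 1.0 kcal/mol or less apart count as too close to call; no structure is optimised anew for either level: the geometries are those of B3LYP-D3(BJ)/def2-SVP.

The barriers at B3LYP/def2-SVP are 14.8 kcal/mol for the chloro member and 10.4 kcal/mol for the fluoro member; the fluoro member's is the lower by 4.4 kcal/mol.

At B3LYP-D3(BJ)/def2-SVP the calculation gives 10.4 kcal/mol for the chloro member and 6.3 kcal/mol for the fluoro member; between the two lies a gap of 4.1 kcal/mol, the fluoro member being the lower.

The change from B3LYP/def2-SVP to B3LYP-D3(BJ)/def2-SVP moves the chloro member's barrier by -4.4 kcal/mol and the fluoro member's by -4.1 kcal/mol; with its sign, as the fluoro member's barrier less the chloro member's, the gap reads -4.4 kcal/mol and then -4.1 kcal/mol: a move of 0.3 kcal/mol.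

Among 461 counted pairs that 357 reactions of the class form, the median size of a barrier's move is 5.6 kcal/mol, that of a gap's move 0.7 kcal/mol; 1.4 kcal/mol or less is the move of eight gaps in ten; the order that is called at B3LYP/def2-SVP, in 356 pairs, stands at B3LYP-D3(BJ)/def2-SVP in 318, is turned round in 1 and is too close to call in 37; the count takes in this pair too.

If a further pair of this class is in question, the gap at B3LYP/def2-SVP carries over to B3LYP-D3(BJ)/def2-SVP as it is, within 1.4 kcal/mol in eight cases of ten; against a gap's 0.7 kcal/mol, a barrier's own median move is 5.6 kcal/mol: twice as much or more; none of these numbers says how accurate either level is.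

For this pair the gap's move is 0.3 kcal/mol: within the 1.4 kcal/mol that covers eight cases of ten; the fluoro member has the lower barrier at B3LYP/def2-SVP and at B3LYP-D3(BJ)/def2-SVP alike: the order holds.

How often such an estimate holds was counted on some computed cases of the class; for further cases it may hold less often.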